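At the reactant end of the path stands `[H]/N=C(\C)[N:9]([C-:3]=[NH2+])[C:6](=C)C`. The nitrogen N9 carries three carbon substituents. One is the carbon of an acetimidoyl group, which takes no part in the bond changes. The second is C3, drawn with a formal negative charge and joined by a double bond to a terminal nitrogen that bears the formal positive charge. The third is C6, the inner carbon of an isopropenyl group, which holds a methyl group and a terminal methylene end. C3 and C6 are thus both attached to N9 and have no bond to each other.

The product is `[H]/N=C(C)/[N:9]=[C:3](\N)[C:6](=C)C`. Here C6 is attached to C3, N9 is joined to C3 by a double bond, and the terminal nitrogen appears as a neutral amino group on C3. The formal charges of the reactant are gone. Two bonds on the list of changes describe the event: C3-C6 forms, and C6-N9 breaks. The isopropenyl group as a whole moves from the nitrogen to the neighbouring carbon, with its own double bond and its methyl group drawn the same on both sides.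

The drawn structures leave several things open. Do the two bond changes proceed side by side, or does one of them run ahead? Where along the path does the transition state lie? How high is the barrier? These questions are taken up in turn while the path is followed from the reactant end to the product end.

Two conventions are needed for that. As to bonding, the bond orders are of Wiberg's kind, in the IAO basis. As to energy, what follows is electronic energy at B3LYP-D3(BJ)/def2-SVP in the gas phase wherever nothing else is named, with each barrier counted from the minimum at the reactant end of the path.

The thing to look at on the rising side is the distance between C3 and C6, set against the bond that still holds C6 to N9. In the calculation, at 26% of the stretch of the path in which the bonds change the electronic energy at B3LYP-D3(BJ)/def2-SVP in the gas phase is 27.7 kcal/mol above the minimum at the reactant end of the path, with C3-C6 at 1.86 Å (bond order 0.31), C6-N9 at 1.48 Å (0.90).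

The next matter is the location of the saddle point within this stretch. According to the computed path, the transition state comes at 54% of the stretch of the path in which the bonds change.

Beyond the saddle point the attention turns to the old link of C6 to the nitrogen and to how the new link to C3 stands beside it. On the product side, at 74% of the stretch of the path in which the bonds change the electronic energy at B3LYP-D3(BJ)/def2-SVP in the gas phase is 26.5 kcal/mol above the minimum at the reactant end of the path, with C3-C6 at 1.53 Å (bond order 0.92), C6-N9 at 1.83 Å (0.29).

What is the sequence of the two changes? On this the calculation is explicit: along the path C3-C6 changes before C6-N9.

What remains is the height of the climb. The path's own level yields a barrier of 34.9 kcal/mol in electronic energy above the minimum at the reactant end of the path at B3LYP-D3(BJ)/def2-SVP in the gas phase. A single-point evaluation on the same geometries returns a barrier of 38.2 kcal/mol in electronic energy above the minimum at the reactant end of the path at ωB97M-V/def2-TZVP//B3LYP-D3(BJ)/def2-SVP in the gas phase.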